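How high is the barrier of this step, and which of the many numbers quoted for one saddle point should I call it?

Begin with the drawing: `c1ccc([C:5]#[N+:8][S-:7])cc1.c1coc([CH:6]=[CH2:9])c1>>c1ccc([C:5]2=[N:8][S:7][C@H:6](c3ccco3)[CH2:9]2)cc1`. A phenyl ring sits on C5, and C5 is joined to N8, which carries the formal positive charge. S7 stands at the end of that chain with the formal negative charge. On the other molecule C6 bears a furan ring, while C9 is a bare methylene end. Two bonds form, C5-C9 and S7-C6. The product is a five-membered ring with the phenyl and furan rings still attached.

The step drawn here, read from left to right, is a 1,3-dipolar cycloaddition of a nitrile sulfide to an alkene.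

The forecaster reasoned that the nitrile sulfide was a high-energy, transient species. It reasoned that the nitrogen-sulfur bond was weak and, mistakenly, that sulfur tolerated its charge poorly, though large, polarizable sulfur generally carries a negative charge well. It expected such a molecule to react with small distortion. The step should trade the alkene's pi bond and the weak dipole for two sigma bonds. The forecaster judged that losing a poorly stabilized dipole would drive the step strongly downhill. It thought the carbon-sulfur bond would temper this only slightly.

To put numbers on the step we need a convention: here the level is ωB97M-V/def2-TZVP//B3LYP-D3(BJ)/def2-SVP in the gas phase, energies are told in electronic energy and a barrier is measured from the separated molecules, save where something else is named. The calculation gives a barrier of 9.2 kcal/mol at ωB97M-V/def2-TZVP//B3LYP-D3(BJ)/def2-SVP in the gas phase, in electronic energy, above the separated molecules. For this electronic climb, the blind forecast of 12.0 kcal/mol for the barrier in electronic energy above the separated molecules at ωB97M-V/def2-TZVP//B3LYP-D3(BJ)/def2-SVP in the gas phase lies 2.8 kcal/mol over the calculated value.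

Now let us keep the same saddle point and change the kind of energy, one term at a time. Zero-point energy is the energy of vibration that a molecule keeps even in its lowest state. With that term included, the saddle point carries a barrier of 9.8 kcal/mol at ωB97M-V/def2-TZVP//B3LYP-D3(BJ)/def2-SVP in the gas phase, in electronic energy with zero-point energy, above the separated molecules. Enthalpy comes next, with a barrier of 9.6 kcal/mol at ωB97M-V/def2-TZVP//B3LYP-D3(BJ)/def2-SVP in the gas phase, in enthalpy, above the separated molecules. Free energy brings a barrier of 21.5 kcal/mol at ωB97M-V/def2-TZVP//B3LYP-D3(BJ)/def2-SVP in the gas phase, in free energy (harmonic, 1 atm), above the separated molecules. With the standard state changed, the figure is a barrier of 19.6 kcal/mol at ωB97M-V/def2-TZVP//B3LYP-D3(BJ)/def2-SVP in the gas phase, in free energy (harmonic, 1 M), above the separated molecules. The barrier, counted from the separated molecules, rises by 12.3 kcal/mol when free energy (harmonic, 1 atm) takes the place of electronic energy at B3LYP-D3(BJ)/def2-SVP in the gas phase. A separate treatment of the low modes gives a barrier of 22.9 kcal/mol at ωB97M-V/def2-TZVP//B3LYP-D3(BJ)/def2-SVP in the gas phase, in free energy (low modes after Grimme, 1 atm), above the separated molecules. Its counterpart for the other standard state is a barrier of 21.0 kcal/mol at ωB97M-V/def2-TZVP//B3LYP-D3(BJ)/def2-SVP in the gas phase, in free energy (low modes after Grimme, 1 M), above the separated molecules.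

Next, hold the geometries fixed and change the method. With the saddle point and the minima on both sides kept as optimised at B3LYP-D3(BJ)/def2-SVP, the barrier in electronic energy above the separated molecules in the gas phase comes to 3.9 kcal/mol at B3LYP-D3(BJ)/def2-SVP, 4.0 kcal/mol at B3LYP-D3(BJ)/6-31G(d), 3.6 kcal/mol at PBE0-D3(BJ)/def2-SVP, 9.6 kcal/mol at ωB97X-D/6-311+G(d,p) and 9.2 kcal/mol at ωB97M-V/def2-TZVP. Each of these can be set against the level of the geometry. In one comparison, going from B3LYP-D3(BJ)/def2-SVP to B3LYP-D3(BJ)/6-31G(d)//B3LYP-D3(BJ)/def2-SVP, in electronic energy in the gas phase, moves the barrier, counted from the separated molecules, by 0.1 kcal/mol: the two values count as about the same. In a second, going from B3LYP-D3(BJ)/def2-SVP to PBE0-D3(BJ)/def2-SVP//B3LYP-D3(BJ)/def2-SVP, in electronic energy in the gas phase, moves the barrier, counted from the separated molecules, by 0.3 kcal/mol: the two values count as about the same. In a third, going from B3LYP-D3(BJ)/def2-SVP to ωB97X-D/6-311+G(d,p)//B3LYP-D3(BJ)/def2-SVP, in electronic energy in the gas phase, raises the barrier, counted from the separated molecules, by 5.7 kcal/mol.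

That leaves the question of where the step leads. The step delivers a reaction energy of -48.9 kcal/mol at ωB97M-V/def2-TZVP//B3LYP-D3(BJ)/def2-SVP in the gas phase, in electronic energy, between the separate, relaxed molecules of the two sides. The blind forecast of -50.0 kcal/mol for the reaction energy in electronic energy between the separate, relaxed molecules of the two sides at ωB97M-V/def2-TZVP//B3LYP-D3(BJ)/def2-SVP in the gas phase lies 1.1 kcal/mol under the calculated value and counts as a hit. The path has a reaction energy of -42.8 kcal/mol at ωB97M-V/def2-TZVP//B3LYP-D3(BJ)/def2-SVP in the gas phase, in electronic energy, between the minima at the two ends of the path. The optimisation yields a reaction energy of -32.7 kcal/mol at B3LYP-D3(BJ)/def2-SVP in the gas phase, in electronic energy, between the minima at the two ends of the path.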